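What happens to the atoms when this alkyne meets this chlorine-bearing boron ring, and how high is the barrier of that step?

Let us start with the groups on the reacting atoms, and for that we need the drawing: `FC(F)(F)[C:6]#[CH:4].c1ccc2c(c1)O[B:5]([Cl:1])O2>>FC(F)(F)/[C:6](=[CH:4]/[B:5]1Oc2ccccc2O1)[Cl:1]`. As drawn, from left to right, this step is a haloboration of an alkyne, boron and the halogen adding to one side over four centres.

The molecule on the left is a small terminal alkyne with three carbons. Its triple bond joins C4 and C6. C4 is the end carbon and carries one hydrogen, while C6 carries the trifluoromethyl group. The partner is a boron compound in which B5 has three neighbours: Cl1 and two oxygen atoms. Those two oxygens sit on neighbouring carbons of a benzene ring, and with B5 and these two carbons they close a five-membered ring fused to the benzene ring. Cl1 is the one atom on B5 that stands outside that ring.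

Now take the changes one at a time. Two bonds form and one breaks. C4-B5 forms, joining the hydrogen-bearing end of the alkyne to boron. C6-Cl1 forms at the carbon that holds the trifluoromethyl group. B5-Cl1 breaks, so the chlorine passes from boron to carbon. C4-C6, triple in the alkyne, is drawn double in the product.

What is new in the product is an alkene: C4 bears its hydrogen and the boron ring, and C6 bears the trifluoromethyl group and Cl1. As drawn, B5 and Cl1 stand on the same side of the double bond.

The two barriers told here count from the separated molecules; in this class two molecules meet at the saddle point; all at B3LYP-D3(BJ)/def2-SVP, geometries and harmonic frequencies too, as ideal gases at 298.15 K and 1 atm each. The Gibbs free energy of activation is the electronic barrier plus the changes in zero-point energy and thermal enthalpy, plus the entropy term, which is minus the temperature times the change in entropy. This step's barrier goes from 28.4 kcal/mol in electronic energy to 39.5 kcal/mol in free energy: by +11.1 kcal/mol. Two molecules become one unit at the saddle point, so free motion turns into vibration: the entropy term alone comes to +11.5 kcal/mol. 87 steps counted for the class: a median correction of +12.6 kcal/mol, four in five between +11.2 kcal/mol and +13.9 kcal/mol; this step's correction lies under that range. With only the electronic barrier of a further step in hand: add 12.6 kcal/mol, keep 1.4 kcal/mol as margin; at least four of five counted steps lay inside. Tried on this step: 28.4 kcal/mol and 12.6 kcal/mol add up to 41.0 kcal/mol; the calculation gives 39.5 kcal/mol: 1.5 kcal/mol off, outside the margin.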